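To the forecaster, the first thing to read in this step was the place of its two substituents. You can follow along, class: here is the step, `C[C:5]1=[CH:4][CH:6]=[CH:3]C1.CC(=O)[C:1]#[CH:2]>>CC(=O)[C:1]1=[CH:2][C@H:3]2C[C@:5]1(C)[CH:4]=[CH:6]2`.

The step drawn here, read from left to right, is a Diels-Alder reaction with an alkyne as the dienophile.

Turning an acyl group about its bond to the alkyne carbon can give more than one saddle point, and only one of them is given here, so its barrier is not shown to be the lowest; in a check of twelve reactions of ester and ketone alkynes (b3lyp-d3bj with def2-svp, three starts each, one group turned) two or three were found, the next about as high as the lowest on ten.

Partner A is `C[C:5]1=[CH:4][CH:6]=[CH:3]C1`, which bears C3, C4, C5 and C6, and partner B is `[CH:2]#[C:1]C(C)=O`, which bears C1 and C2. You can read the rest off the drawing. C5 carries the methyl group and C1 carries the acetyl group. Two bonds form, C5-C1 and C3-C2. C5-C4 and C6-C3 drop to single bonds, C1-C2 drops from a triple to a double bond, and C4-C6 rises to a double bond.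

What would you expect from that drawing alone? The forecaster reasoned that the acetyl group would withdraw density from the alkyne and put the largest empty-orbital coefficient on C2. It reasoned that the methyl group would push the largest filled-orbital coefficient of the diene onto C3. C3 and C2 should therefore reach toward each other first, and C3-C2 should be the more advanced bond at the saddle point. The forecaster expected C5-C1 to trail, because of the orbital mismatch and because that bond would join a methyl-bearing carbon to an acyl-bearing one. It expected a markedly longer distance for C5-C1 than for C3-C2. On the energy, the forecaster reasoned that the locked diene and the alkyne would both be ready to react. It thought the contact at C5-C1 would charge a price against that readiness, and it expected a barrier from that balance. The forecaster assumed that both forming bonds would still be long and that the diene and the alkyne would be only mildly bent. It concluded that the transition state should sit on the early side of the path.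

Now the calculation. Before any energy, one convention: what follows is electronic energy at ωB97M-V/def2-TZVP on geometries from B3LYP-D3(BJ)/def2-SVP in the gas phase, with each barrier counted from the separated molecules, wherever nothing else is named.

How high is the climb? The calculation gives a 13.4 kcal/mol barrier above the separated molecules, in electronic energy at ωB97M-V/def2-TZVP//B3LYP-D3(BJ)/def2-SVP in the gas phase. The blind forecast of 16.0 kcal/mol for the barrier in electronic energy above the separated molecules at ωB97M-V/def2-TZVP//B3LYP-D3(BJ)/def2-SVP in the gas phase turned out 2.6 kcal/mol too high. Set the two sides of the equation against each other and you get a -39.6 kcal/mol reaction energy between the separate, relaxed molecules of the two sides, in electronic energy at ωB97M-V/def2-TZVP//B3LYP-D3(BJ)/def2-SVP in the gas phase.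

Which pair of frontier orbitals lies closer? Across the two molecules, the gap from the HOMO of partner B to the LUMO of partner A at B3LYP-D3(BJ)/def2-SVP, 6.9 eV, is larger than the gap from the HOMO of partner A to the LUMO of partner B at B3LYP-D3(BJ)/def2-SVP, 3.9 eV.

Next, the geometry of the saddle point. The optimised structure has a C5-C1 distance of 2.89 Å at the transition state. The forecast of 2.50 Å for C5-C1 turned out 0.39 Å too short. Turn to the other forming bond, and you find a C3-C2 distance of 1.97 Å. The forecast of 2.20 Å for C3-C2 turned out 0.23 Å too long. For scale, the path ends with a C5-C1 distance of 1.56 Å at the product end of the path and a C3-C2 distance of 1.53 Å.

What does the path do between its ends? The path runs in two stages through a single transition state, with no minimum between them. Along the path C3-C2 changes before C5-C1.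

For the electrons you need one more convention: the bond orders are of Wiberg's kind, in the IAO basis and the charges are IAO charges, at B3LYP-D3(BJ)/def2-SVP. How much charge has moved? Partner A has given up 0.24 e of charge at the transition state, and partner B has taken up 0.24 e of charge at the transition state. In the diene the saddle point has C5-C4 with a bond order of 1.54 at the transition state, C6-C3 with a bond order of 1.39 and C4-C6 with a bond order of 1.34. The alkyne carbons show C1-C2 with a bond order of 2.37.

And how far have the forming bonds come? The bond order of C5-C1 at the transition state, 0.11, is smaller than that of C3-C2, 0.46. C5-C1 stands at 11% of its change in bond order at the transition state, and C3-C2 stands at 45% of its change in bond order. On average the two forming bonds stand at 28% of their change in bond order. The blind forecast that the transition state would be early holds: the saddle point is early.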